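`COC(OC)[C@H:3]1[C:1](=O)[CH:5]=[C:8]1c1ccccc1`

The carbonyl carbon C1 is bonded to C3, which bears a hydrogen and a dimethoxymethyl group, and to C5, which bears a hydrogen. C8 bears a phenyl group, is bonded to C3 and is joined to C5 by a double bond. The reactant holds a four-membered ring. The reaction as drawn is `COC(OC)[C@H:3]1[C:1](=O)[CH:5]=[C:8]1c1ccccc1>>COC(OC)/[CH:3]=[C:8](/c1ccccc1)[CH:5]=[C:1]=O`. As drawn, from left to right, this step is an electrocyclic ring opening of a cyclobutenone to a vinylketene. As drawn, C1-C3 breaks, C1-C5 rises to a double bond, C8-C3 rises to a double bond, and C5-C8 drops to a single bond.

The forecaster reasoned that the ring bond would have to be largely broken before the ketene pi bond formed. That cost should keep the barrier from being low, and it should still stay beneath a homolysis energy. The forecaster expected the acetal carbon on C3 to act as a mild donor and keep the barrier from climbing. The forecaster expected the phenyl group to stabilise the product through extra delocalisation and the transition state in part. The forecaster reasoned that the gain from opening the ring and the cost of the ketene group would nearly cancel. The forecaster judged that phenyl conjugation and the additional substituted alkene would make the opening downhill.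

What follows is electronic energy at ωB97M-V/def2-TZVP on geometries from B3LYP-D3(BJ)/def2-SVP in the gas phase wherever nothing else is named, with each barrier counted from the reactant at its lowest located minimum. For the saddle point of this opening, the calculation gives a 30.5 kcal/mol barrier in electronic energy above the reactant at its lowest located minimum at ωB97M-V/def2-TZVP//B3LYP-D3(BJ)/def2-SVP in the gas phase. The blind forecast of 27.0 kcal/mol for the barrier in electronic energy above the reactant at its lowest located minimum at ωB97M-V/def2-TZVP//B3LYP-D3(BJ)/def2-SVP in the gas phase was 3.5 kcal/mol too low. Next in the series comes a 28.8 kcal/mol barrier in electronic energy with zero-point energy above the reactant at its lowest located minimum at ωB97M-V/def2-TZVP//B3LYP-D3(BJ)/def2-SVP in the gas phase. Then comes a 28.8 kcal/mol barrier in enthalpy above the reactant at its lowest located minimum at ωB97M-V/def2-TZVP//B3LYP-D3(BJ)/def2-SVP in the gas phase. Free energy brings a 28.7 kcal/mol barrier in free energy (harmonic, 1 atm) above the reactant at its lowest located minimum at ωB97M-V/def2-TZVP//B3LYP-D3(BJ)/def2-SVP in the gas phase. The standard state of a free energy fixes the reference amount of each species, and for a dissolved species that reference is a concentration, whereas a gas is commonly referred to a pressure. With a concentration as reference, the two free energies come to a 28.7 kcal/mol barrier in free energy (harmonic, 1 M) above the reactant at its lowest located minimum at ωB97M-V/def2-TZVP//B3LYP-D3(BJ)/def2-SVP in the gas phase and a 28.8 kcal/mol barrier in free energy (low modes after Grimme, 1 M) above the reactant at its lowest located minimum at ωB97M-V/def2-TZVP//B3LYP-D3(BJ)/def2-SVP in the gas phase.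

The same structures can be taken through other levels of theory. The barrier in electronic energy above the reactant at its lowest located minimum in the gas phase, always with the saddle point and the minima on both sides as optimised at B3LYP-D3(BJ)/def2-SVP, comes to 28.8 kcal/mol at B3LYP-D3(BJ)/def2-SVP, 28.4 kcal/mol at B3LYP-D3(BJ)/6-31G(d), 26.6 kcal/mol at B3LYP-D3(BJ)/def2-TZVP, 30.8 kcal/mol at M06-2X/6-31G(d) and 30.5 kcal/mol at ωB97M-V/def2-TZVP. Continuum solvent comes last, and here going from the gas phase to the SMD (solvation model based on density) continuum model of acetonitrile at B3LYP-D3(BJ)/def2-SVP, in electronic energy, raises the barrier, counted from the reactant at its lowest located minimum, by 1.9 kcal/mol.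

The path ends with a 2.3 kcal/mol reaction energy in electronic energy between the minima at the two ends of the path at ωB97M-V/def2-TZVP//B3LYP-D3(BJ)/def2-SVP in the gas phase. The two sides show a 3.0 kcal/mol reaction energy in electronic energy between the separate, relaxed molecules of the two sides at ωB97M-V/def2-TZVP//B3LYP-D3(BJ)/def2-SVP in the gas phase. The blind forecast of -4.0 kcal/mol for the reaction energy in electronic energy between the separate, relaxed molecules of the two sides at ωB97M-V/def2-TZVP//B3LYP-D3(BJ)/def2-SVP in the gas phase was 7.0 kcal/mol too low.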